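`O=[C:7]1[CH:5]=[C:1](C(F)(F)F)[C@H:3]1C(F)(F)F`

What does it take to pull C7 and C3 apart in a four-membered ring that carries two trifluoromethyl groups? The step as drawn is `O=[C:7]1[CH:5]=[C:1](C(F)(F)F)[C@H:3]1C(F)(F)F>>O=[C:7]=[CH:5]/[C:1](C(F)(F)F)=[CH:3]\C(F)(F)F`.

As drawn, from left to right, this step is an electrocyclic ring opening of a cyclobutenone to a vinylketene.

On the left, the ring consists of four carbons: the carbonyl carbon C7, then C5, which bears a hydrogen, then C1, then C3. C5 and C1 share the ring's double bond. One trifluoromethyl group stands on C1 and the other on C3, which also bears a hydrogen, so both groups sit directly on atoms of the ring. On the right, the ring is gone and the four carbons form an open chain, with C7 doubly bonded to both oxygen and C5. Reading the two drawings against each other, one bond breaks, C7-C3. C7-C5 and C1-C3 each rise to a double bond, and C5-C1 drops to a single bond.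

In what follows, by bond order is meant the Wiberg bond order in the IAO basis, by charge the IAO charge, at B3LYP-D3(BJ)/def2-SVP. Three questions are open. How long is the breaking bond at the saddle point? How far have the bonds around the ring moved by then? Where does charge go as C7 and C3 part?

The optimised reactant has a C7-C3 distance of 1.58 Å at the reactant end of the path, and the saddle point has a C7-C3 distance of 2.18 Å at the transition state. The breaking bond stands there at C7-C3 with a bond order of 0.37, and C7-C3 has covered 63% of the way to its product bond order. Around the ring, the calculation finds C7-C5 with a bond order of 1.29, C1-C3 with a bond order of 1.29 and C5-C1 with a bond order of 1.46. This is a late transition state, and the path has a single stage.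

Now the charges, taken atom by atom along the path. At the carbon that bears the trifluoromethyl group, the calculation places a charge of -0.21 e on C3 at the reactant end of the path beside a charge of -0.30 e on C3 at the transition state. The carbonyl carbon shows a charge of 0.39 e on C7 at the reactant end of the path beside a charge of 0.43 e on C7 at the transition state.

That leaves the cost of the passage, and where it ends. For the energies, unless something else is named, barriers are counted from the minimum at the reactant end of the path and given in electronic energy, in the gas phase, at ωB97M-V/def2-TZVP//B3LYP-D3(BJ)/def2-SVP. The calculation arrives at a 28.1 kcal/mol barrier at ωB97M-V/def2-TZVP//B3LYP-D3(BJ)/def2-SVP in the gas phase, in electronic energy, above the minimum at the reactant end of the path. Does a surrounding medium move this figure? With acetonitrile as the continuum, the barrier, counted from the reactant at its lowest located minimum, rises by 1.5 kcal/mol on the way from the gas phase into the SMD (solvation model based on density) continuum model of acetonitrile, at B3LYP-D3(BJ)/def2-SVP, in electronic energy. Where does the step end? Its two ends are separated by a -3.3 kcal/mol reaction energy at ωB97M-V/def2-TZVP//B3LYP-D3(BJ)/def2-SVP in the gas phase, in electronic energy, between the minima at the two ends of the path.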